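`C[C@]1([N+](=O)[O-])C[C@:4]2(C)[N:1]=[N:9][C@H:5]1[N:8]=[N:7]2`

C4 carries a methyl group and is bonded to a ring methylene. C5 carries a single hydrogen and is bonded to a quaternary carbon that bears a second methyl group and the nitro group, so the nitro group is on the carbon next to C5, with the methylene between that carbon and C4. C4 and C5 are the bridgeheads of a bicyclic cage with three bridges of two atoms each: the methylene with the quaternary carbon, then N1 and N9 joined by a double bond, then N7 and N8 joined by a double bond. N1 and N7 are bonded to C4; N9 and N8 are bonded to C5. Any two bridges, with the bridgeheads, make a six-membered ring. The molecule therefore holds two nitrogen-nitrogen double bonds, and each bridgehead carries two carbon-nitrogen single bonds.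

The reaction as drawn is `C[C@]1([N+](=O)[O-])C[C@:4]2(C)[N:1]=[N:9][C@H:5]1[N:8]=[N:7]2>>C[C@]1([N+](=O)[O-])C[C:4](C)=[N:1][N:9]=[CH:5]1.[N:8]#[N:7]`.

One nitrogen bridge leaves as dinitrogen, and the other stays in the ring. C4-N7 breaks and N8-C5 breaks. N7-N8 ends as the triple bond of the departing dinitrogen, `N#N`. On the bridge that stays, C4-N1 rises to a double bond, C5-N9 rises to a double bond, and N9-N1 drops to a single bond. The remaining molecule, `C[C:4]1=[N:1][N:9]=[CH:5][C@@](C)([N+](=O)[O-])C1`, is one six-membered ring with two carbon-nitrogen double bonds joined through a nitrogen-nitrogen single bond. The methyl group stays on C4 and the hydrogen stays on C5. No bond at the quaternary carbon changes, so the nitro group and its methyl neighbour come through as drawn. What does it cost to get the dinitrogen out of this cage?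

No structure was relaxed in a solvent: each number there rests on single points at the gas-phase geometries and is set against the gas phase; energies are electronic, at B3LYP-D3(BJ)/def2-SVP, the barrier counted from the minimum at the reactant end of the path; 0.5 kcal/mol or less counts as about the same. The calculation gives this loss of dinitrogen a barrier of 8.5 kcal/mol in the gas phase. Acetonitrile raises the barrier by 0.1 kcal/mol in the conductor-like model and raises it by 0.3 kcal/mol in SMD: both count as about the same as in the gas phase. Toluene raises the barrier by 0.1 kcal/mol in the conductor-like model and raises it by 0.1 kcal/mol in SMD: both count as about the same as in the gas phase. Acetonitrile and toluene leave the barrier about where the other does, 0.0 kcal/mol apart, both in the conductor-like model.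

By charge is meant the IAO charge. The labelled atoms are the bridgehead carbons C4 and C5 and the nitrogens N1, N9, N7 and N8, and at them C4-N7 and N8-C5 break, C4-N1 and C5-N9 rise to double bonds, N9-N1 drops to a single bond and N7-N8 ends as a triple bond. The labelled atoms bear about as much charge, whatever its sign, at the transition state as at the reactant end of the path. In every 100 steps computed alike whose labelled atoms bear about as much charge, signs aside, at the transition state, acetonitrile in the conductor-like model lowers the barrier in 51, raises it in 16 and leaves it about the same in 33: this step belongs to the 33 with about the same barrier; in SMD acetonitrile leaves this step's barrier about the same.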